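`CC(C)[C:3]#[N+:2][O-:8].CS[C:9](C)=[CH2:1]`

Let us start with the bonds. C3-C1 forms and O8-C9 forms; those are the two new bonds, and nothing in the drawing has to break outright. On one side we have `CC(C)[C:3]#[N+:2][O-:8]`, where C3 carries the isopropyl group and is triply bonded to N2, which bears the formal positive charge, with O8 as the negatively charged end. On the other side we have `CS[C:9](C)=[CH2:1]`, where C1 is the methylene end and C9 carries both the methyl group and the methylthio group. As the ends join, C3-N2 drops to a double bond and C1-C9 drops to a single bond. The result is `CS[C@@:9]1(C)[O:8][N:2]=[C:3](C(C)C)[CH2:1]1`, with oxygen attached to the carbon that holds sulfur. At the saddle point the reacting atoms C1, C3, N2, O8 and C9 form a ring of five atoms.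

The saddle point and the minima on both sides are optimised at B3LYP-D3(BJ)/def2-SVP, and every other level is a single point on those geometries. What do we want to know? How high is the barrier at the geometry's own level? What does each of the other levels make of it? And how far does each number stand from the first?

A word on bookkeeping before any energy goes on the board: barriers are counted from the separated molecules; unless something else is named they are given in electronic energy, in the gas phase, at B3LYP-D3(BJ)/def2-SVP.

For this approach of the two molecules the calculation gives a 5.6 kcal/mol barrier in electronic energy above the separated molecules at B3LYP-D3(BJ)/def2-SVP in the gas phase. Keeping the name of the functional and taking the other basis set, we write a 4.7 kcal/mol barrier in electronic energy above the separated molecules at B3LYP-D3(BJ)/6-31G(d)//B3LYP-D3(BJ)/def2-SVP in the gas phase. Next on the board comes a 10.1 kcal/mol barrier in electronic energy above the separated molecules at ωB97X-D/def2-SVP//B3LYP-D3(BJ)/def2-SVP in the gas phase. The remaining level yields an 11.4 kcal/mol barrier in electronic energy above the separated molecules at ωB97M-V/def2-TZVP//B3LYP-D3(BJ)/def2-SVP in the gas phase.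

Now the reaction energies, in the same order of levels. We begin with a reaction energy of -46.1 kcal/mol in electronic energy between the separate, relaxed molecules of the two sides at B3LYP-D3(BJ)/def2-SVP in the gas phase. Beside it stands a reaction energy of -49.0 kcal/mol in electronic energy between the separate, relaxed molecules of the two sides at B3LYP-D3(BJ)/6-31G(d)//B3LYP-D3(BJ)/def2-SVP in the gas phase. Then we have a reaction energy of -51.6 kcal/mol in electronic energy between the separate, relaxed molecules of the two sides at ωB97X-D/def2-SVP//B3LYP-D3(BJ)/def2-SVP in the gas phase, and finally a reaction energy of -51.7 kcal/mol in electronic energy between the separate, relaxed molecules of the two sides at ωB97M-V/def2-TZVP//B3LYP-D3(BJ)/def2-SVP in the gas phase.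

That leaves the shifts against the geometry's own level. In electronic energy in the gas phase, the change from B3LYP-D3(BJ)/def2-SVP to B3LYP-D3(BJ)/6-31G(d)//B3LYP-D3(BJ)/def2-SVP moves the barrier, counted from the separated molecules, by 0.9 kcal/mol, which counts as about the same. In electronic energy in the gas phase, the change from B3LYP-D3(BJ)/def2-SVP to ωB97X-D/def2-SVP//B3LYP-D3(BJ)/def2-SVP raises the barrier, counted from the separated molecules, by 4.5 kcal/mol. In electronic energy in the gas phase, the change from B3LYP-D3(BJ)/def2-SVP to ωB97M-V/def2-TZVP//B3LYP-D3(BJ)/def2-SVP raises the barrier, counted from the separated molecules, by 5.8 kcal/mol.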